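`[H]/N=[CH:9]\[N:7]=[C:2](\N)[NH:3]C`

Bonds to make and break here: N3-C9, C9-N7, N3-C2, with C2-N7 on the list as well, in the step `[H]/N=[CH:9]\[N:7]=[C:2](\N)[NH:3]C>>[H]/N=[CH:9]\[NH:3]C.N[C:2]#[N:7]`. The bonds that change in this step: a carbon-nitrogen bond forms, two carbon-nitrogen bonds break and a carbon-nitrogen double bond becomes a triple bond; the members of its class, steps that start from one molecule, drawn from a public data set and recomputed here, share this pattern. The class takes in which changing bonds share an atom and leaves out all else in a structure; in size the members go up to 9 non-hydrogen atoms.

The reactant is an open chain. C9 carries one hydrogen and a double bond to a nitrogen that bears a hydrogen of its own; its other neighbour is N7. N7 has no hydrogen and joins C9 by a single bond and C2 by a double bond. C2 holds three nitrogens: N7, an amino group and N3. N3 carries one hydrogen and a methyl group. N3-C9 forms. C9-N7 breaks, and N3-C2 breaks. C2-N7 rises to a triple bond. At the saddle point N3, C9, N7 and C2 make up a ring of four atoms. Two molecules come out of the step: `[H]/N=[CH:9]\[NH:3]C`, where C9 bears N3 as its single-bonded neighbour and N3 bears C9, the methyl group and a hydrogen; and `[N:7]#[C:2]N`, where C2 bears N7 by a triple bond plus the amino group, and N7 is a terminal nitrogen with nothing else on it.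

B3LYP-D3(BJ)/def2-SVP for energies, geometries and harmonic frequencies alike, an ideal gas at 298.15 K and 1 atm; in this class one molecule passes through the saddle point, and barriers count from the minimum at the reactant end of the path. From electronic to Gibbs free energy a barrier adds three changes: zero-point energy, thermal enthalpy, and entropy times minus the temperature. A correction of -1.4 kcal/mol leads from this step's barrier of 74.3 kcal/mol in electronic energy to 72.9 kcal/mol in free energy. 36 steps counted for the class: a median correction of -1.9 kcal/mol, four in five between -2.9 kcal/mol and -1.0 kcal/mol; this step's correction lies inside that range. On a further step of the class take 1.9 kcal/mol off the electronic barrier and keep a margin of 1.0 kcal/mol: that held in at least four of five counted steps. Tried on this step: 74.3 kcal/mol with 1.9 kcal/mol taken off comes to 72.4 kcal/mol; the calculation gives 72.9 kcal/mol: 0.5 kcal/mol off, inside the margin.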